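`c1ccc([C:8]2=[C:2](c3ncco3)[CH2:1][C:6](=[O:5])[CH2:4]2)cc1>>[O+:5]#[C-:6].c1ccc([C:8](=[CH2:4])[C:2](c2ncco2)=[CH2:1])cc1`

`CCC(=O)[C:2]1=[C:8](c2ccccc2)[CH2:4][C:6](=[O:5])[CH2:1]1>>CCC(=O)[C:2]([C:8](c1ccccc1)=[CH2:4])=[CH2:1].[C-:6]#[O+:5]`

The two reactions shown share their class: either one, taken from left to right as drawn, is a cheletropic loss of carbon monoxide from a cyclic ketone to a diene.

The oxazol-2-yl member and the propanoyl member both have one molecule on the left-hand side: a five-membered ring of C1, C2, C8, C4 and C6, with a ketone at C6, whose oxygen is O5, and a ring double bond between C2 and C8. C8 carries a phenyl group in both. The right-hand side of each holds two molecules: carbon monoxide, made up of C6 and O5, and an open-chain diene in which C1, C2, C8 and C4 stand in a row, with C1 and C4 as its methylene ends.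

The bond changes are the same for both members. C4-C6 breaks and C1-C6 breaks; these are the two bonds that join C6 to the ring. C4-C8 rises to a double bond, and so does C2-C1. C8-C2 drops to a single bond. C6-O5, drawn double on the left-hand side, is drawn triple on the right-hand side.

The one group that is changed stands on C2, on both sides. In the oxazol-2-yl member it is a five-membered ring holding one nitrogen and one oxygen, joined through the ring carbon between those two. In the propanoyl member it is a carbonyl carbon bearing an ethyl group. C2 is itself an atom whose bonds change, and it is the neighbour of C1, one of the two carbons that part from C6.

The level B3LYP-D3(BJ)/def2-SVP and the gas phase are common to the four reaction energies; either member's reaction energy is a difference between the separate, relaxed molecules of the two sides: right-hand side less left-hand side; the four numbers rest on the structures optimised at B3LYP-D3(BJ)/def2-SVP, on which the harmonic frequencies are computed at the same level; two reaction energies within 1.0 kcal/mol of each other are too close to call; otherwise the more negative one is named as the lower; each free energy is that of ideal gases at 1 atm and 298.15 K; where one molecule becomes two, vibration is traded for the free motion of a further molecule, and the entropy so gained puts the reaction energy in free energy below the electronic one.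

Taken in electronic energy, the reaction energy is 33.6 kcal/mol in the oxazol-2-yl member's case and 32.1 kcal/mol in the propanoyl member's: the propanoyl member is lower in reaction energy by 1.5 kcal/mol.

The reaction energies in free energy are 19.0 kcal/mol (the oxazol-2-yl member) and 17.1 kcal/mol (the propanoyl member); the propanoyl member's reaction energy is the lower of the two, by 1.9 kcal/mol.

Subtracting the oxazol-2-yl member's reaction energy from the propanoyl member's gives the energy of a formal exchange: the propanoyl member's reaction forwards, the oxazol-2-yl member's backwards.

The step from electronic energy to free energy changes the reaction energy of the oxazol-2-yl member by -14.6 kcal/mol and that of the propanoyl member by -15.0 kcal/mol; the difference was -1.5 kcal/mol and becomes -1.9 kcal/mol: a change of 0.4 kcal/mol.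

For this class the count runs over 320 pairs, which draw on 264 reactions: by size, reaction energies shift by 14.8 kcal/mol in the median and differences change by 0.3 kcal/mol; eight in ten differences change by no more than 0.7 kcal/mol; 192 pairs can be ranked in electronic energy, and in free energy the ranking is unchanged in 163, reversed in none and lost, as too close, in 29; this pair was itself counted.

For one more pair from the class, take the difference as it stands in electronic energy and use that value in free energy: eight pairs out of ten stay within 0.7 kcal/mol; the lower member stays the lower in 163 of 192 pairs that can be ranked; single reaction energies are shifted at least twice as much, 14.8 kcal/mol against 0.3 kcal/mol in the median; the counts compare one setting with the other and give no verdict on the harmonic treatment.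

For this pair the rule is off by 0.4 kcal/mol, a miss within the 0.7 kcal/mol that covers eight pairs in ten; and the propanoyl member keeps the lower reaction energy from electronic energy to free energy.

How often such an estimate holds was counted on some computed cases of the class; for further cases it may hold less often.

B3LYP-D3(BJ)/def2-SVP puts the electronic reaction energies too high: on the same geometries ωB97M-V/def2-TZVP gives +26.7 kcal/mol for the oxazol-2-yl member and +26.1 kcal/mol for the propanoyl member.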